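Student: What does it take to run `c1cncc([N+:11]#[C-:6])c1.Cl[c:4]1[n:7][n:1][c:9](Cl)[n:3][n:5]1>>Cl[C@:4]12[C:6](=[N:11]c3cccnc3)[C@:9](Cl)([N:1]=[N:7]1)[N:3]=[N:5]2`, and what does the transition state of that step look like?

Tutor: A forecaster seeing these structures would start from the terminal carbon of the isocyanide. The forecaster pictured C6 as a carbene-like centre that would use its lone pair on one ring carbon and its empty orbital on the other.

Let us read the drawing with care before going on. The second molecule is a six-membered ring of four nitrogens and two carbons. C4 and C9 stand opposite each other in that ring, and each bears a chlorine. On the right of the arrow C6 is bonded to both of them, so the flat ring has become a bicyclic cage. The new bonds C6-C4 and C6-C9 form, N1-N7 and N5-N3 rise to double bonds, and C6-N11 drops to a double bond. C4 and C9 keep their chlorines, and N11 keeps its pyridine ring.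

The step drawn here, read from left to right, is a [4+1] cycloaddition of an isocyanide to a 1,2,4,5-tetrazine.

Partner A is `[C-:6]#[N+:11]c1cccnc1`, which bears C6 and N11, and partner B is `Cl[c:4]1[n:7][n:1][c:9](Cl)[n:3][n:5]1`, which bears N1, N3, C4, N5, N7 and C9.

Now back to the forecaster's line of thought. The forecaster reasoned that the ring was very electron-poor and that its two chlorines would pull further density out of C4 and C9. It thought the lone pair of C6 would engage one ring carbon earlier, so one new bond should be noticeably shorter than the other. It guessed a separate length for each of them from the distance across the ring. The forecaster argued that a well-matched electron demand should keep the barrier down and that no sigma bond would add to it. It judged that bonds still stretched should put the transition state central between reactant and product.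

That leaves three questions open. How high is the climb, how long are the two forming bonds at the saddle point, and where does that saddle point lie between the two ends? We can take them one at a time.

One convention comes ahead of any energy: unless the sentence names something else, read every energy as electronic energy at ωB97M-V/def2-TZVP on geometries from B3LYP-D3(BJ)/def2-SVP in the gas phase and every barrier as measured from the separated molecules. The climb can now be scored in five ways.

Keeping the structures of the saddle point and of the minima on both sides as B3LYP-D3(BJ)/def2-SVP gave them, the barrier in electronic energy above the separated molecules in the gas phase is 10.5 kcal/mol at B3LYP-D3(BJ)/def2-SVP, 9.0 kcal/mol at B3LYP-D3(BJ)/6-31G(d), 5.2 kcal/mol at PBE0-D3(BJ)/def2-SVP, 8.4 kcal/mol at PBE0-D3(BJ)/def2-TZVP and 14.9 kcal/mol at ωB97M-V/def2-TZVP.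

The blind forecast of 12.0 kcal/mol for the barrier in electronic energy above the separated molecules at ωB97M-V/def2-TZVP//B3LYP-D3(BJ)/def2-SVP in the gas phase proved 2.9 kcal/mol too low.

For the step as a whole, the calculation arrives at a -6.2 kcal/mol reaction energy between the separate, relaxed molecules of the two sides, in electronic energy at ωB97M-V/def2-TZVP//B3LYP-D3(BJ)/def2-SVP in the gas phase.

Now the saddle point itself. The optimised structure has a single imaginary frequency of 312i cm-1, and along the path the bonds change in one stage.

Take the bond from C6 to C4. The saddle point has a C6-C4 distance of 1.98 Å at the transition state.

The forecast of 2.05 Å for C6-C4 proved 0.07 Å too long, which counts as a hit.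

For the bond from C6 to C9, the same structure has a C6-C9 distance of 2.11 Å.

The forecast of 2.45 Å for C6-C9 proved 0.34 Å too long.

The finished cage gives the scale, with a C6-C4 distance of 1.58 Å at the product end of the path and a C6-C9 distance of 1.57 Å.

What does the climb consist of? Splitting the saddle point into its two partners helps here.

The 0.4 kcal/mol of electronic energy to distort partner A, the 30.3 kcal/mol of electronic energy to distort partner B and the electronic interaction energy of -20.2 kcal/mol between them add up to the barrier of 10.5 kcal/mol in electronic energy above the separated molecules at B3LYP-D3(BJ)/def2-SVP in the gas phase.

The frontier orbitals of the separated partners come next: the gap from the HOMO of partner A to the LUMO of partner B at B3LYP-D3(BJ)/def2-SVP, 3.8 eV, is smaller than the gap from the HOMO of partner B to the LUMO of partner A at B3LYP-D3(BJ)/def2-SVP, 5.5 eV.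

Two terms need defining for the rest of the answer: by bond order is meant the Wiberg bond order in the IAO basis, by charge the IAO charge, at B3LYP-D3(BJ)/def2-SVP. With that in hand, look at the charge on each partner. Partner A has given up 0.24 e of charge at the transition state, and partner B has taken up 0.24 e of charge at the transition state.

How far have the bonds come at the saddle point? The two new bonds carry a bond order of 0.40 for C6-C4 at the transition state and a bond order of 0.33 for C6-C9. In the ring, the nitrogen pairs show a bond order of 1.59 for N5-N3 and a bond order of 1.59 for N1-N7. C6-C4 has made 48% of its change in bond order, and C6-C9 has made 38% of its change in bond order. On average the two forming bonds stand at 43% of their change in bond order.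

The blind forecast that the transition state would be central holds: the saddle point is central.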